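The isopropyl member: `CC(C)[C@H:5]([CH:7]=[CH2:1])[N+:3](C)(C)[O-:9]>>CC(C)/[CH:5]=[CH:7]/[CH2:1][O:9][N:3](C)C`

The 3,5-difluorophenyl member: `C[N+:3](C)([C@H:5](c1cc(F)cc(F)c1)[CH:7]=[CH2:1])[O-:9]>>C[N:3](C)[O:9][CH2:1]/[CH:7]=[CH:5]/c1cc(F)cc(F)c1`

One class holds both reactions shown: taken from left to right as drawn, either one is a [2,3]-Meisenheimer rearrangement of an allylic amine oxide.

Same in both members: the reacting atoms C1, C7, C5, N3 and O9, and the bond changes between them. Left-hand side of each: an amine oxide. N3 carries two methyl groups and O9, with a formal plus charge on N3 and a formal minus charge on O9. N3 is also bonded to C5, and C5 carries the vinyl group, with C7 double-bonded to the terminal C1. Right-hand side of each: a molecule with no formal charges, in which O9 links N3 to C1. C1 is now a methylene, and C7 and C5 form a trans alkene. Bond changes, told once for both: C1-O9 forms and C5-N3 breaks. C1-C7 drops to a single bond and C7-C5 rises to a double bond. C5 is a stereocentre on the left-hand side and stops being one on the right-hand side.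

The one changed group sits on C5. The isopropyl member has isopropyl there, joined through its central carbon. The 3,5-difluorophenyl member has 3,5-difluorophenyl there, joined through a ring carbon, with fluorine on both ring positions meta to that carbon. On both sides the group stands directly on an atom whose bonds change: on the left-hand side the carbon bonded to N3, on the right-hand side the alkene carbon bonded to C7.

Lower means more negative or less positive, and a lower member is named only where the two differ by more than 1.0 kcal/mol; for both members the reaction energy is taken between the reactant and the product, each at its lowest located minimum, right-hand side less left-hand side; structures are not part of the comparison: reactants and products are the gas-phase ones in both media; the level B3LYP-D3(BJ)/def2-SVP and electronic energy are common to the four reaction energies.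

The isopropyl member's reaction energy in the gas phase amounts to -17.4 kcal/mol, the 3,5-difluorophenyl member's to -18.6 kcal/mol: the 3,5-difluorophenyl member is lower in reaction energy by 1.2 kcal/mol.

In a conductor-like polarizable continuum model of toluene the reaction energy of the isopropyl member is -14.1 kcal/mol and that of the 3,5-difluorophenyl member -15.7 kcal/mol; the two differ by 1.6 kcal/mol, with the 3,5-difluorophenyl member the lower.

On paper, the 3,5-difluorophenyl member's reaction forwards and the isopropyl member's backwards add up to an exchange, whose energy is the 3,5-difluorophenyl member's reaction energy less the isopropyl member's.

Between the gas phase and the conductor-like model of toluene the shifts in reaction energy are +3.3 kcal/mol for the isopropyl member, +2.9 kcal/mol for the 3,5-difluorophenyl member: the difference goes from -1.2 kcal/mol to -1.6 kcal/mol, a change of 0.4 kcal/mol.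

The count for this class covers 128 pairs built from 81 reactions: one reaction energy shifts by 3.6 kcal/mol and a pair's difference by 0.4 kcal/mol (median sizes); in eight pairs out of ten the difference changes by 0.7 kcal/mol at most; 81 pairs can be ranked in the gas phase, and in the conductor-like model of toluene the ranking is unchanged in 77, reversed in none and lost, as too close, in 4; this pair was itself counted for the class.

Given a further pair from this class, take the difference in the conductor-like model of toluene to be its value in the gas phase: within 0.7 kcal/mol of that value eight times out of ten; in 77 of the 81 ranked pairs the lower member stays the same; single reaction energies are shifted at least twice as much, 3.6 kcal/mol against 0.4 kcal/mol in the median; whether the continuum model is right in itself, these counts do not say.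

The rule, applied to this pair, misses by 0.4 kcal/mol, within the 0.7 kcal/mol allowed; and the 3,5-difluorophenyl member keeps the lower reaction energy from the gas phase to the conductor-like model of toluene.

How often such an estimate holds was counted on some computed cases of the class; for further cases it may hold less often.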